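Look at the two reactants as drawn, `C[C:6](C)=[CH:5]N` and `C[CH2:2][CH:8]=O`, and ask what sits on the reacting atoms. C6 carries two methyl groups and is double-bonded to C5. C5 carries one hydrogen and the amino group. In the aldehyde, C2 is the methylene carbon of the ethyl group, and C8 is the formyl carbon. Now compare the product, `C[C:6](C)([CH:5](N)[CH:8]=O)[CH2:2]C`. Which bonds differ? C2-C6 forms, C8-C5 forms, C2-C8 breaks, and C6-C5 drops to a single bond. The four reacting atoms make a ring of four atoms at the transition state.

What would you expect from the structures alone? The forecaster reasoned that adding a single bond over a double bond in a four-centre arrangement should be electronically unfavourable. It reasoned that an unactivated carbon-carbon single bond must be given up, so the barrier should come close to the cost of breaking that bond. The forecaster thought that the two methyl groups on C6 would make the approach of C2 difficult. It therefore expected C2-C8 to be strongly stretched at the saddle point, with C2 still distant from C6. The forecaster concluded that the breaking of C2-C8 would be further along than the formation of C2-C6.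

The saddle point and the energies are the RGD1 data set's: electronic energies at B3LYP-D3/TZVP in the gas phase, each side as the set optimised it, each molecule on its own. The set assigned the saddle point to this reaction with a trained classifier and reports no path followed from it at a DFT level. Bond orders (Wiberg, IAO basis) and IAO charges are ours, at B3LYP-D3(BJ)/def2-SVP on the set's geometries.

How long are the three bonds at the saddle point? The optimised structure has 2.42 Å for C2-C6 and 1.62 Å for C8-C5 and 1.95 Å for C2-C8 at the transition state. On the forming bond to the quaternary carbon: the forecast of 2.60 Å for C2-C6 was 0.18 Å too long. The forecast of 2.30 Å for C2-C8 was 0.35 Å too long.

How far has each bond come? Here you compare shares of the change in bond order: C8-C5 stands at 80% of its change in bond order, and C2-C8 stands at 46% of its change in bond order. C2-C6 stands at 26% of its change in bond order. Between the two new bonds, at the transition state, C2-C6 is less advanced than C8-C5. As for the ethyl carbon's two bonds, the blind forecast that C2-C8 would be further along than C2-C6 at the transition state stays open: the calculation does not settle it. For the ring as a whole, on average the three forming and breaking bonds stand at 51% of their change in bond order at the transition state, and the transition state is central.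

How high is the climb? The calculation finds a barrier of 63.9 kcal/mol above the separate reactants. Regarding that height, the blind forecast of 90.0 kcal/mol for the barrier was 26.1 kcal/mol too high. And how do the two sides compare? The product side stands at a -13.2 kcal/mol reaction energy. For the way back you have a reverse barrier above the product that comes to 77.1 kcal/mol.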